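Student: Which bonds have to be made and broken in `CC[S@:7]([CH2:6][CH:9]=[CH2:5])=[N:2]C(C)=O>>CC[S:7][N:2](C(C)=O)[CH2:5][CH:9]=[CH2:6]`?

Tutor: C5-N2 has to be made and C6-S7 has to be broken. The step drawn here, read from left to right, is a [2,3] rearrangement of an allyl sulfilimine to an N-allyl sulfenamide. Take the left side first. S7 is the sulfur of the sulfilimine and is drawn with a defined configuration. It carries an ethyl group, an allyl group bound through C6, and a double bond to N2. N2 in turn carries an acetyl group. Along the allyl chain, C6 is a methylene joined to C9, and C9 is joined by a double bond to C5, a methylene end. Now the right side. In the sulfenamide, S7 has two neighbours, the ethyl group and N2, and the bond between sulfur and nitrogen is drawn single. S7 carries no drawn configuration on this side. N2 has three neighbours: S7, the acetyl carbon and C5. The chain is attached through the opposite end from the one it had on the left. C5 is now the methylene joined to nitrogen, C5-C9 drops to a single bond, C9-C6 rises to a double bond, and C6 is the methylene end.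

Reaction energies are differences between the reactant and the product, each at its lowest located minimum; electronic energies in the gas phase are used throughout; the geometries come from B3LYP-D3(BJ)/def2-SVP and stay the same at both levels. At M06-2X/def2-TZVP this step's reaction energy is -22.1 kcal/mol; at ωB97M-V/def2-TZVP it is -20.9 kcal/mol; that is a shift of +1.2 kcal/mol. For this class (70 counted steps), the same change of level shifts the reaction energy by +1.2 kcal/mol in the median, by +0.4 kcal/mol to +1.8 kcal/mol in eight of ten; this step is among those counted and lies inside that span. With a further step of this class in hand, the reaction energy at ωB97M-V/def2-TZVP is estimated as the one at M06-2X/def2-TZVP plus 1.2 kcal/mol, allowing 0.8 kcal/mol (how far that span reaches from its median); such a margin covers the move from one level to the other and says nothing of the error left at the second; 0.8 kcal/mol of margin on a median of 1.2 kcal/mol is more than half: what carries to a further step is the direction of the shift more than its size. Worked on this step, -22.1 kcal/mol plus 1.2 kcal/mol makes -20.9 kcal/mol: the value at ωB97M-V/def2-TZVP, to the tenth; without the median shift the two values lie 1.2 kcal/mol apart.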